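Student: How close can somebody come to the barrier and the transition state of this ring closure from the structures alone?

Tutor: Let us begin with what the forecaster had in front of it. The forecaster saw the structures, the bonds that change, the level of theory and the medium, and it saw no number of the calculation. So we should look at the structures in the same way, with nothing else in hand.

Partner A is `[O:1]=[C:3](O)O`, which bears O1 and C3, and partner B is `N[CH:2]=[O:8]`, which bears C2 and O8. Partner A carries two hydroxy groups on C3, beside its double bond to O1. Partner B carries an amino group on C2, beside its double bond to O8. The new bonds are C3-O8 and O1-C2, while C3-O1 and C2-O8 each drop to a single bond, so a four-membered ring closes.

Now follow the forecaster's reasoning from there. The forecaster reasoned that a thermal closure across two carbon-oxygen double bonds should be electronically disfavoured. It expected the product to lie uphill of the complex and expected the barrier to show that. It reasoned that the transition state should therefore resemble the product and be late.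

For the two new bonds it turned to the polarity of the partners. The forecaster reasoned that the amino group should push electron density onto O8 and make it the better nucleophile. It expected C3 to be the more electrophilic carbon because of the oxygens around it. The forecaster pictured C3-O8 as a partially formed single bond at the transition state. It expected O1-C2 to be considerably longer because O1 should be the weaker nucleophile and C2 should be a carbon with damped electrophilicity.

Now we can take the calculation one item at a time, beginning with the geometry, since that is the easiest part to picture. The optimised transition state has a single imaginary frequency of 642i cm-1, and along the path the bonds change in one stage.

Take the bond between the oxygen of partner B and the carbon of partner A. The saddle point has C3-O8 measuring 1.68 Å at the transition state. The forecast of 1.65 Å for C3-O8 is 0.03 Å shorter than the calculated value and counts as a hit.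

Turn now to the other new bond, where the saddle point has O1-C2 measuring 1.87 Å. The forecast of 2.05 Å for O1-C2 is 0.18 Å longer than the calculated value.

For scale, keep the finished ring in mind: the calculation has C3-O8 measuring 1.43 Å at the product end of the path and O1-C2 measuring 1.45 Å.

Let us put a second ruler beside the lengths. Bond orders are Wiberg bond orders in the IAO basis and charges are IAO charges, at B3LYP-D3(BJ)/def2-SVP. The forming pair shows C3-O8 with a bond order of 0.52 at the transition state and O1-C2 with a bond order of 0.38. The two bonds drawn double in the partners show C3-O1 with a bond order of 1.21 and C2-O8 with a bond order of 1.17. Expressed as progress, C3-O8 stands at 59% of its change in bond order, and O1-C2 stands at 44% of its change in bond order. On average the two forming bonds stand at 51% of their change in bond order.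

As to where the saddle point sits between the two ends of the path, the blind forecast that the transition state would be late does not hold: this is a central transition state.

Electrons also move between the two molecules on the way up, and you can follow that as well. Partner A has taken up 0.13 e of charge at the transition state, and partner B has given up 0.13 e of charge at the transition state. The frontier orbitals of the separate partners stand beside that transfer: the gap from the HOMO of partner A to the LUMO of partner B at B3LYP-D3(BJ)/def2-SVP, 8.9 eV, is larger than the gap from the HOMO of partner B to the LUMO of partner A at B3LYP-D3(BJ)/def2-SVP, 7.8 eV.

That leaves the cost, which we kept for the end. Barriers are counted from the complex of the two partners; unless something else is named they are given in electronic energy, in the gas phase, at ωB97M-V/def2-TZVP//B3LYP-D3(BJ)/def2-SVP.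

The cost can be divided between the two partners, and the electronic distortion energy of partner B at B3LYP-D3(BJ)/def2-SVP in the gas phase, 15.0 kcal/mol, is smaller than that of partner A, 28.8 kcal/mol. The full division reads like this: the 28.8 kcal/mol of electronic energy to distort partner A, the 15.0 kcal/mol of electronic energy to distort partner B and the electronic interaction energy of -2.3 kcal/mol between them add up to the barrier of 41.5 kcal/mol in electronic energy above the separated molecules at B3LYP-D3(BJ)/def2-SVP in the gas phase.

Across the whole step, the calculation arrives at a 34.4 kcal/mol reaction energy in electronic energy between the minima at the two ends of the path at ωB97M-V/def2-TZVP//B3LYP-D3(BJ)/def2-SVP in the gas phase.

Finally comes the climb itself, for which the computed profile has a 50.7 kcal/mol barrier in electronic energy above the complex of the two partners at ωB97M-V/def2-TZVP//B3LYP-D3(BJ)/def2-SVP in the gas phase. The blind forecast of 44.0 kcal/mol for the barrier in electronic energy above the complex of the two partners at ωB97M-V/def2-TZVP//B3LYP-D3(BJ)/def2-SVP in the gas phase lies 6.7 kcal/mol under the calculated value.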